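The forecaster could see the drawn structures, the list of bonds that change, and the level and medium of the calculation; it could see no energy, no length and no bond order. The reactant `[H]/N=[C:4](\[C:3](=O)O)[CH2:1][N:2](C)C` carries three groups on the imine carbon C4: the imine nitrogen, the carboxyl carbon C3 and the methylene carbon C1, which in turn bears the dimethylamino nitrogen N2. The products are `N=[C:4]=[CH2:1]` and `C[N:2](C)[C:3](=O)O`. Reading one side against the other, N2-C3 forms, C3-C4 breaks and C1-N2 breaks. The carboxyl group thus passes from carbon to nitrogen, and the two-carbon unit C1-C4 is left with the imine nitrogen as a cumulated system. The reacting atoms N2, C1, C4 and C3 close a ring of four atoms at the transition state.

The forecaster reasoned that the lone pair of N2 would attack C3 while C3-C4 released the carboxyl fragment and C1-N2 gave way. It argued that a four-centre arrangement could not give every changing bond good overlap at once. The forecaster judged the carboxyl carbon to be weakly activated, and it thought a tertiary amine would leave poorly from a saturated carbon with no solvent around. From these points it expected a barrier above the usual pericyclic range. For C3-C4 the forecaster pictured a stretched bond that would not yet be severed, since the carboxyl carbon should still be kept in place while nitrogen approached. For N2-C3 it expected a contact somewhat beyond a normal single bond, because attack at a trigonal carbon was thought to run along a long approach. With the bond changes pictured as about midway, the forecaster concluded that the transition state would be central.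

The geometry comes before the energy. In the optimised reactant the bond that ties the carboxyl group to the imine carbon shows a C3-C4 distance of 1.54 Å at the reactant end of the path, and the saddle point has a C3-C4 distance of 1.82 Å at the transition state. On this bond, the forecast of 2.05 Å for C3-C4 was 0.23 Å too long. The new bond to nitrogen is found with an N2-C3 distance of 1.56 Å, to be set beside an N2-C3 distance of 1.37 Å at the product end of the path. The blind forecast of 1.90 Å for N2-C3 at the transition state was 0.34 Å too long. The third bond of the set, from the methylene carbon to nitrogen, goes from a C1-N2 distance of 1.47 Å at the reactant end of the path to a C1-N2 distance of 2.17 Å at the transition state. The saddle point is characterised by a single imaginary frequency of 689i cm-1, and of the stretching of the three forming and breaking bonds in the imaginary mode, C3-C4 makes up 76%.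

How far has each bond come? A convention is needed here: the bond orders are of Wiberg's kind, in the IAO basis and the charges are IAO charges, at B3LYP-D3(BJ)/def2-SVP. By this measure N2-C3 has made 67% of its change in bond order at the transition state, and C3-C4 has made 46% of its change in bond order. For the remaining bond, C1-N2 has made 63% of its change in bond order. Across the set, the three forming and breaking bonds have made 59% of their change in bond order on average, and the calculation assigns a synchronicity of 0.89 at the transition state. As to where the saddle point lies on the path, the blind forecast that the transition state would be central holds: the saddle point is central.

The question of height remains, and it needs a convention of its own: unless something else is named, an energy here is an electronic energy at M06-2X/def2-TZVP on geometries from B3LYP-D3(BJ)/def2-SVP in the gas phase, and a barrier is counted from the minimum at the reactant end of the path. The products' end of the path lies at a 15.2 kcal/mol reaction energy in electronic energy between the minima at the two ends of the path at M06-2X/def2-TZVP//B3LYP-D3(BJ)/def2-SVP in the gas phase. The climb to the four-membered saddle point is a barrier in electronic energy above the minimum at the reactant end of the path at M06-2X/def2-TZVP//B3LYP-D3(BJ)/def2-SVP in the gas phase that comes to 91.9 kcal/mol. Regarding this height, the blind forecast of 44.0 kcal/mol for the barrier in electronic energy above the minimum at the reactant end of the path at M06-2X/def2-TZVP//B3LYP-D3(BJ)/def2-SVP in the gas phase was 47.9 kcal/mol too low.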